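Study notes on one barrier, starting from the drawn groups. In `[CH:7]#[N+:5][CH2-:2]` the three reacting atoms run C7, N5, C2: C7 carries one hydrogen, N5 bears the formal plus charge, and C2 is a methylene end with the formal minus charge. In `[CH:1]#[C:3]CCOC(C)=O` the triple bond has one hydrogen on C1, and C3 carries a two-carbon chain ending at the oxygen of the ester group. The reaction as drawn is `[CH:7]#[N+:5][CH2-:2].CC(=O)OCC[C:3]#[CH:1]>>CC(=O)OCC[C:3]1=[CH:1][CH:7]=[N:5][CH2:2]1`.

The step drawn here, read from left to right, is a 1,3-dipolar cycloaddition of a nitrile ylide to an alkyne.

Two bonds form, C7-C1 and C2-C3. The product as drawn has a five-membered ring. In it C1-C3 and N5-C7, both triple before, are drawn double, and C2 is a saturated carbon between C3 and N5.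

One would expect a very reactive dipole, with high frontier orbitals and a small distortion penalty. The forecaster reasoned that the ester group could not conjugate with the triple bond from that distance. The forecaster expected the alkyl group on C3 to add some cost to joining C2 there. The forecaster argued that strong new sigma bonds would replace the high-energy ylide and an alkyne pi bond, and it concluded that the step would release a great deal of energy.

Time for numbers. Energies are given in electronic energy at ωB97M-V/def2-TZVP//B3LYP-D3(BJ)/def2-SVP in the gas phase, unless something else is named, and a barrier is counted from the separated molecules.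

For the climb to the saddle point, the calculation gives a barrier of 9.4 kcal/mol in electronic energy above the separated molecules at ωB97M-V/def2-TZVP//B3LYP-D3(BJ)/def2-SVP in the gas phase. The blind forecast of 8.0 kcal/mol for the barrier in electronic energy above the separated molecules at ωB97M-V/def2-TZVP//B3LYP-D3(BJ)/def2-SVP in the gas phase came out 1.4 kcal/mol too low, which counts as a hit.

Now the ladder of energy kinds, starting from that bare electronic energy. With zero-point energy included, the saddle point carries a barrier of 10.4 kcal/mol in electronic energy with zero-point energy above the separated molecules at ωB97M-V/def2-TZVP//B3LYP-D3(BJ)/def2-SVP in the gas phase.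

The next term is the heat taken up on the way to the saddle point at constant pressure, with the vibrations counted.

On that footing the step has a barrier of 10.0 kcal/mol in enthalpy above the separated molecules at ωB97M-V/def2-TZVP//B3LYP-D3(BJ)/def2-SVP in the gas phase. Going from electronic energy to enthalpy at B3LYP-D3(BJ)/def2-SVP in the gas phase moves the barrier, counted from the separated molecules, by 0.6 kcal/mol, which counts as about the same.

Next rung: the harmonic treatment brings a barrier of 21.4 kcal/mol in free energy (harmonic, 1 atm) above the separated molecules at ωB97M-V/def2-TZVP//B3LYP-D3(BJ)/def2-SVP in the gas phase. Going from electronic energy to free energy (harmonic, 1 atm) at B3LYP-D3(BJ)/def2-SVP in the gas phase raises the barrier, counted from the separated molecules, by 12.0 kcal/mol.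

Treating the low modes after Grimme brings a barrier of 22.2 kcal/mol in free energy (low modes after Grimme, 1 atm) above the separated molecules at ωB97M-V/def2-TZVP//B3LYP-D3(BJ)/def2-SVP in the gas phase.

Then the standard state. The harmonic treatment now has a barrier of 19.5 kcal/mol in free energy (harmonic, 1 M) above the separated molecules at ωB97M-V/def2-TZVP//B3LYP-D3(BJ)/def2-SVP in the gas phase. The Grimme treatment has a barrier of 20.3 kcal/mol in free energy (low modes after Grimme, 1 M) above the separated molecules at ωB97M-V/def2-TZVP//B3LYP-D3(BJ)/def2-SVP in the gas phase.

Last question: where does the step lead? The step has a -95.3 kcal/mol reaction energy in electronic energy between the separate, relaxed molecules of the two sides at ωB97M-V/def2-TZVP//B3LYP-D3(BJ)/def2-SVP in the gas phase. The blind forecast of -67.0 kcal/mol for the reaction energy in electronic energy between the separate, relaxed molecules of the two sides at ωB97M-V/def2-TZVP//B3LYP-D3(BJ)/def2-SVP in the gas phase came out 28.3 kcal/mol too high. The path has a -91.4 kcal/mol reaction energy in electronic energy between the minima at the two ends of the path at ωB97M-V/def2-TZVP//B3LYP-D3(BJ)/def2-SVP in the gas phase. The same path has a -88.0 kcal/mol reaction energy in electronic energy between the minima at the two ends of the path at B3LYP-D3(BJ)/def2-SVP in the gas phase.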